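Start with what the forecaster had in view, and what it lacked. It had the two drawn structures, the list of bonds that change, the method and the medium. It had no energy, no distance, no bond order from the calculation. You are in the same position for the next few minutes, so look at the reactant `N[C:9](=O)[N:7](N)[C:8](O)=[O:4]` with me.

What sits where? N7 is the middle of the molecule. It carries an amino group, the carbamoyl carbon C9, and the acid carbon C8. C8 bears a hydroxyl group and the doubly bonded oxygen O4. Now the product, `N[C:9](=O)[O:4]/[C:8](O)=[N:7]/N`. The carbamoyl group has left nitrogen and sits on O4. C9-O4 forms and N7-C9 breaks. As drawn, N7-C8 rises to a double bond and C8-O4 drops to a single bond. The reacting atoms C9, N7, C8 and O4 form a ring of four atoms at the transition state.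

How did the forecaster reason toward a barrier? The forecaster pictured a nearly square arrangement, and it expected poor overlap between the forming and the breaking bond. The forecaster argued that the stabilising amide conjugation between N7 and the carbamoyl carbonyl would have to be given up before the new carbon-oxygen bond could pay anything back. The forecaster thought the amino group on C9 would make that carbon a reluctant electrophile, and it thought O4 would be a weak nucleophile. The forecaster assumed that the amino group on N7 would help the nitrogen to leave. From this the forecaster inferred a barrier of the size it thought typical of uncatalysed four-centre shifts.

And the look of the transition state? The forecaster judged that an acyl group should be more comfortable on nitrogen than on oxygen. The product was therefore expected to lie above the reactant, and the transition state was expected to lie late. To the forecaster that meant a forming bond that should already be fairly short and a breaking bond that should be stretched past its amide value.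

Now the computed structure, geometry before energy. Take the new bond and ask how close O4 has come to the carbamoyl carbon. The optimised saddle point has C9-O4 at 1.76 Å at the transition state, and the path ends with C9-O4 at 1.35 Å at the product end of the path. The blind forecast of 1.85 Å for C9-O4 at the transition state came out 0.09 Å too long, which counts as a hit.

What about the bond that is given up? The path starts with N7-C9 at 1.44 Å at the reactant end of the path, and the saddle point shows N7-C9 at 2.00 Å at the transition state. On this distance, the forecast of 1.95 Å for N7-C9 came out 0.05 Å too short, which counts as a hit.

Lengths tell you where the atoms are; how much bonding is there? A word on definitions: the bond orders are of Wiberg's kind, in the IAO basis and the charges are IAO charges, at B3LYP-D3(BJ)/def2-SVP. The ring at the saddle point carries a bond order of 0.46 for C9-O4 at the transition state and a bond order of 0.33 for N7-C9. The other two edges of the ring show a bond order of 1.49 for N7-C8 and a bond order of 1.24 for C8-O4. Converted into progress, C9-O4 has covered 43% of the way to its product bond order, while N7-C9 has covered 68% of the way to its product bond order. Averaged over the pair, the two forming and breaking bonds have made 56% of their change in bond order on average. As to the place of the saddle point along the path, the blind forecast that the transition state would be late does not hold: the transition state is central.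

The energies remain. The convention: energies are given in electronic energy at M06-2X/def2-TZVP//B3LYP-D3(BJ)/def2-SVP in the gas phase, unless something else is named, and a barrier is counted from the minimum at the reactant end of the path. Between its two ends the path has a 21.5 kcal/mol reaction energy in electronic energy between the minima at the two ends of the path at M06-2X/def2-TZVP//B3LYP-D3(BJ)/def2-SVP in the gas phase. How high is the climb to the four-membered ring? Two other methods come before the reference one. One of them yields a 56.9 kcal/mol barrier in electronic energy above the minimum at the reactant end of the path at B3LYP-D3(BJ)/def2-SVP in the gas phase. The next yields a 55.2 kcal/mol barrier in electronic energy above the minimum at the reactant end of the path at ωB97M-V/def2-TZVP//B3LYP-D3(BJ)/def2-SVP in the gas phase. The reference calculation finds a 57.0 kcal/mol barrier in electronic energy above the minimum at the reactant end of the path at M06-2X/def2-TZVP//B3LYP-D3(BJ)/def2-SVP in the gas phase. The blind forecast of 42.0 kcal/mol for the barrier in electronic energy above the minimum at the reactant end of the path at M06-2X/def2-TZVP//B3LYP-D3(BJ)/def2-SVP in the gas phase came out 15.0 kcal/mol too low.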